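Which groups sit on and next to the reacting atoms in `Cc1ccc([C:3](=[O:6])[SiH3:9])cc1>>Cc1ccc([C:3][O:6][SiH3:9])cc1`? As drawn, from left to right, this step is a 1,2-shift of silicon from carbon to oxygen in an acylsilane.

In the reactant, C3 is a carbonyl carbon with three partners. O6 is joined to it by a double bond and has no further partner. Si9 stands on C3 by a single bond and bears three hydrogens. The third partner of C3 is a carbon of a benzene ring, and a methyl group sits para to C3 on that ring.

What does the product carry at the same atoms? C3 has two bonds, one to the ring carbon and one to O6, and bears no hydrogen: as drawn, it is a carbene carbon with no formal charge. O6 stands between C3 and Si9.

Which bonds change between the labelled atoms? Si9-O6 forms. Si9-C3 breaks. C3-O6 drops to a single bond.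

The structures are the gas-phase ones throughout, and a solvent model is laid on them in single-point calculations; one level serves throughout, B3LYP-D3(BJ)/def2-SVP, and the energies are electronic; a barrier is counted from the reactant at its lowest located minimum. This step has a barrier of 34.6 kcal/mol in the gas phase and one of 35.0 kcal/mol in a conductor-like polarizable continuum model of toluene; the shift with the change of medium is +0.4 kcal/mol. With 105 steps of this class counted, the shift of the barrier has +0.5 kcal/mol as its median and +0.1 kcal/mol to +0.9 kcal/mol as the span of eight in ten; this step belongs to those counted and lies within that span. Where a further step of this class comes in, to get the barrier in the conductor-like model of toluene, add 0.5 kcal/mol to the one in the gas phase, the margin being 0.4 kcal/mol (so far does the span reach from its median); what the margin covers is the shift's spread among the counted steps, not a model's error; with 0.4 kcal/mol of margin on 0.5 kcal/mol, eight cases of ten share the sign of the shift, while its size runs from +0.1 kcal/mol to +0.9 kcal/mol. For the step at hand, 34.6 kcal/mol plus 0.5 kcal/mol gives 35.1 kcal/mol, while the conductor-like model of toluene gives 35.0 kcal/mol, a distance of 0.1 kcal/mol, inside the margin; the barrier in the gas phase, left as it is, lies 0.4 kcal/mol from the value computed in the conductor-like model of toluene.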